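What does the transition state of the step `c1(ccc(cc1)Oc1n(nc(c1/C=N/OCc1n(nc([c:2]1[Cl:7])CC)C)C)C)Cl.c1[n-:8]ccc1>>n1c(C)c(c(n1C)Oc1ccc(cc1)Cl)/C=N/OCc1[c:2](-[n:8]2cccc2)c(nn1C)CC.[Cl-:7]` look like, and how high is its barrier?

The forecaster thought of C2 as normally the most electron-rich carbon of its pyrazole ring. It reasoned that the ring carried no nitro, cyano or carbonyl group to take up the incoming charge. The forecaster judged a stable addition intermediate to be unlikely. It pictured one concerted event in which the bond to N8 would form as the bond to Cl7 stretched. The forecaster argued that pyrrolide was a poor nucleophile because its charge was delocalised. It reasoned that the attack had to reach a carbon flanked by two substituents. The step was expected to be clearly downhill overall, since chloride was thought to be the more stable anion. The forecaster reasoned that ion-dipole contacts with the large substrate would lower the electronic saddle. It judged that the unactivated ring would leave that saddle well above the separated partners. The loss of entropy on joining two molecules should add to that height. The forecaster inferred a single figure for the free energy barrier from these terms. It reasoned that the negative charge would have to be shared between the departing chlorine and the entering nitrogen. The forecaster concluded that C2-Cl7 should be clearly stretched and that C2-N8 should be clearly longer than in the product.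

The drawing shows an attack by an anionic nucleophile at a halogen-bearing aromatic carbon.

In the drawn substrate, C2 bears Cl7 and lies in a five-membered ring with two nitrogens, between the carbon with the ethyl group and the carbon with the oxime ether chain. The pyrrolide carries its formal negative charge on N8. C2-N8 forms and C2-Cl7 breaks, and the products are the N-pyrrolyl compound and chloride.

The origin of the geometries and energies is OrbMol v2 (a neural network potential). Gas-phase free energy (298 K, 1 atm, low modes after Grimme) is meant, counted from the isolated molecules.

Computed, the chlorine-bearing carbon has C2-Cl7 at 1.73 Å at the reactant end and a C2-Cl7 distance of 1.88 Å at the saddle point. The guess of 2.15 Å for C2-Cl7 lay 0.27 Å too long. For the incoming nitrogen, the computed structure has C2-N8 at 1.85 Å at the transition state. The guess of 1.85 Å for C2-N8 turned out right to the printed digit. The new bond shows a C2-N8 distance of 1.41 Å at the product end of the path.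

GFN2-xTB supplied the Wiberg bond orders and the charges. The saddle point has C2-N8 with a bond order of 0.48 at the saddle and C2-Cl7 with a bond order of 0.78. The pyrrolide has given up electron density at the transition state, and the substrate has taken up electron density at the transition state.

Now the energies. The overall step shows a reaction energy that comes to -33.3 kcal/mol between the isolated, relaxed molecules of the two sides. For the height of the saddle point, the calculation yields a barrier of 27.2 kcal/mol. The blind guess of 31.0 kcal/mol for the barrier was 3.8 kcal/mol too high. The path started from a single starting conformer. The potential aims to copy ωB97M-V/def2-TZVPD. The energy of the saddle point was lowered by three tenths of a kcal/mol, a correction fitted to DFT on related steps.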